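Bonds to make and break, read off `[CH2:8]=[S+:2][O-:7].C/[CH:3]=[CH:4]\c1cccnc1>>C[C@H:3]1[O:7][S:2][CH2:8][C@H:4]1c1cccnc1`: C8-C4 forms and O7-C3 forms, two new single bonds. C8-S2 drops to a single bond and C4-C3 drops to a single bond, so neither of those atom pairs comes apart.

The step drawn here, read from left to right, is a 1,3-dipolar cycloaddition of a sulfine (a thiocarbonyl oxide) to an alkene.

Take the sulfine `[CH2:8]=[S+:2][O-:7]` on its own. It is a chain of three heavy atoms, C8, S2 and O7. C8 is a methylene end, carrying two hydrogens, and a double bond joins it to S2. S2 stands in the middle of the chain, bears the formal plus charge and has no hydrogen. O7 is the terminal oxygen, bears the formal minus charge and is drawn with a single bond to S2.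

Now the alkene `C/[CH:3]=[CH:4]\c1cccnc1`. Its double bond joins C3 and C4. C3 carries a methyl group and one hydrogen. C4 carries one hydrogen and a pyridine ring, attached through the ring carbon meta to the ring nitrogen. As drawn, the methyl group and the pyridine ring stand on the same side of the double bond. Every bond on my list of changes lies among C8, S2, O7, C3 and C4, so the methyl group and the pyridine ring are substituents here.

The pairing of the ends: the methylene end C8 bonds to C4, the carbon with the pyridine ring, and the oxygen end O7 bonds to C3, the carbon with the methyl group.

The product `C[C@H:3]1[O:7][S:2][CH2:8][C@H:4]1c1cccnc1` has a new saturated ring of five atoms, holding one oxygen, one sulfur and three carbons, and the formal charges are gone. C3 now bears the methyl group, one hydrogen and O7; C4 bears the pyridine ring, one hydrogen and C8; both are drawn as stereocentres.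

Counted from the separated molecules: electronic energies, gas phase, geometries from B3LYP-D3(BJ)/def2-SVP throughout. At M06-2X/def2-TZVP this step's barrier is 19.8 kcal/mol, at ωB97M-V/def2-TZVP 19.9 kcal/mol: a move by +0.1 kcal/mol. That move has a median of +0.3 kcal/mol in its class (423 steps computed alike) and runs from -0.3 kcal/mol to +0.8 kcal/mol in eight of ten: this step lies inside that span. A small median move, +0.3 kcal/mol: on a next step of this class computed alike allow for 0.6 kcal/mol around the barrier at M06-2X/def2-TZVP with the median added: so near the sum came to the barrier at ωB97M-V/def2-TZVP in eight of ten or more of these steps. Tried on this step: 20.1 kcal/mol expected, 19.9 kcal/mol found at ωB97M-V/def2-TZVP: off by 0.2 kcal/mol, inside the allowance.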